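`C1COC([C:4]#[N+:5][S-:9])O1.FC(F)(F)[C:1]#[N:8]`

What, exactly, is being changed here? One position only: the group on C1. Four groups are tried there: trifluoromethyl, oxazol-2-yl, 3,5-difluorophenyl and 3-chlorophenyl. C1 is the carbon of a cyano group, and the four molecules that carry it are `N#CC(F)(F)F`, `N#Cc1ncco1`, `N#Cc1cc(F)cc(F)c1` and `N#Cc1cccc(Cl)c1`. The other reactant stays the same throughout: `[S-:9][N+:5]#[C:4]C1OCCO1`, with the chain C4, N5, S9 as its reacting part. Its saturated ring of five atoms holds two oxygens.

Before any energy, what has to happen to these atoms? One member as drawn is enough to answer that: `C1COC([C:4]#[N+:5][S-:9])O1.FC(F)(F)[C:1]#[N:8]>>FC(F)(F)[c:1]1[s:9][n:5][c:4](C2OCCO2)[n:8]1`. Two bonds form, C4-N8 and S9-C1, and nothing is drawn as breaking. The atoms C1, N8, C4, N5 and S9 end up in one ring, and the same holds for all four members.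

Where does the variation sit relative to this change? The varied group is bonded directly to C1, one of the two carbons that take a new bond. As drawn, the groups fall into three kinds. The trifluoromethyl group is a saturated carbon with three fluorines. The oxazol-2-yl group is a five-membered ring with one oxygen and one nitrogen, attached through the carbon between those two atoms. The remaining two groups are six-membered carbon rings with halogen two ring bonds away from the point of attachment: two fluorines in one, one chlorine in the other.

Then the question that has to be settled before any other: how high is the climb for each member? A barrier means little until its reference is clear, and here the level is ωB97M-V/def2-TZVP//B3LYP-D3(BJ)/def2-SVP in the gas phase, energies are told in electronic energy and a barrier is measured from the separated molecules, save where something else is named. Taking the four cyano compounds in turn, in rising order of the barrier in electronic energy above the separated molecules at ωB97M-V/def2-TZVP//B3LYP-D3(BJ)/def2-SVP in the gas phase: the trifluoromethyl member, 0.0 kcal/mol; the oxazol-2-yl member, 2.1 kcal/mol; the 3,5-difluorophenyl member, 4.9 kcal/mol, and the 3-chlorophenyl member, 5.1 kcal/mol, about the same.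

Four barriers alone leave open what changes along with them, and each candidate has to be tested on its own. Start with the whole step: how much energy separates the two sides of the reaction? In rising order of the reaction energy in electronic energy between the separate, relaxed molecules of the two sides at ωB97M-V/def2-TZVP//B3LYP-D3(BJ)/def2-SVP in the gas phase: the trifluoromethyl member, -68.4 kcal/mol; the oxazol-2-yl member, -66.6 kcal/mol; the 3,5-difluorophenyl member, -62.7 kcal/mol, and the 3-chlorophenyl member, -62.2 kcal/mol, about the same. Does the reaction energy go along with the barrier here? Among the four members, in every pair that differs in both, the lower barrier in electronic energy above the separated molecules at ωB97M-V/def2-TZVP//B3LYP-D3(BJ)/def2-SVP in the gas phase goes with the lower reaction energy between the separate, relaxed molecules of the two sides.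

A reaction energy belongs to the two ends of the path, and a careful reader also wants a look at the saddle point. How far apart are C4 and N8 there? In rising order of the length of C4-N8 at the transition state: the 3,5-difluorophenyl member, 2.10 Å, and the 3-chlorophenyl member, 2.10 Å, about the same; the trifluoromethyl member, 2.25 Å, and the oxazol-2-yl member, 2.28 Å, about the same. Does that distance go along with the barrier here? Among the four members, in every pair that differs in both, the lower barrier in electronic energy above the separated molecules at ωB97M-V/def2-TZVP//B3LYP-D3(BJ)/def2-SVP in the gas phase goes with the longer C4-N8 distance at the transition state; in one further pair the barrier differs though that distance does not.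

Charge is the next quantity to examine, and its meaning has to be pinned down beforehand: charges are IAO charges and bond orders are Wiberg bond orders in the IAO basis, at B3LYP-D3(BJ)/def2-SVP. Which atom deserves the test? S9 is the atom of the unchanged reactant that takes the new bond to C1. In rising order of the charge on S9 at the transition state: the 3-chlorophenyl member, -0.03 e, and the 3,5-difluorophenyl member, -0.02 e, about the same; the trifluoromethyl member, 0.04 e, and the oxazol-2-yl member, 0.05 e, about the same. Does the charge on S9 go along with the barrier here? Among the four members, in every pair that differs in both, the lower barrier in electronic energy above the separated molecules at ωB97M-V/def2-TZVP//B3LYP-D3(BJ)/def2-SVP in the gas phase goes with the more positive charge on S9 at the transition state; in one further pair the barrier differs though that charge does not.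

C1 carries the varied group, and its own charge at that same point needs checking too. In rising order of the charge on C1 at the transition state: the trifluoromethyl member, 0.05 e; the oxazol-2-yl member, 0.09 e; the 3,5-difluorophenyl member, 0.13 e, and the 3-chlorophenyl member, 0.13 e, about the same.

How far have the new bonds themselves come at the saddle point? Each has to be asked about separately, beginning with C4-N8. In rising order of the share of its change in bond order that C4-N8 has made at the transition state: the oxazol-2-yl member, 16%, and the trifluoromethyl member, 16%, about the same; the 3,5-difluorophenyl member, 22%, and the 3-chlorophenyl member, 22%, about the same. Now the other new bond, member by member. S9-C1 has covered 23% of the way to its product bond order at the transition state of the trifluoromethyl member, and S9-C1 has covered 24% of the way to its product bond order at the transition state of the oxazol-2-yl member. S9-C1 has covered 21% of the way to its product bond order at the transition state of the 3,5-difluorophenyl member, and S9-C1 has covered 21% of the way to its product bond order at the transition state of the 3-chlorophenyl member.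

Do the two new bonds keep pace in the 3,5-difluorophenyl and 3-chlorophenyl members? C4-N8 and S9-C1 are about equally far along at the transition state of the 3,5-difluorophenyl member, and at the transition state of the 3-chlorophenyl member, C4-N8 and S9-C1 are about equally far along. One thing remains to be asked: where on the path does the saddle point lie? The transition state is early in all four members.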